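The groups beside the reacting atoms can be read straight off the drawing: `N#CC[N:2]=[N+:7]=[N-:9].Fc1ccccc1C[C:1]#[CH:4]>>N#CC[n:2]1[n:7][n:9][cH:4][c:1]1Cc1ccccc1F`. The step drawn here, read from left to right, is a 1,3-dipolar cycloaddition of an azide to an alkyne. In the azide, three nitrogens stand in a chain. N2 is the inner end of that chain and carries a methylene group, and that methylene carries the cyano group. N7 is the middle nitrogen, with the formal positive charge. N9 is the outer end, with the formal negative charge and no substituent. The alkyne has a terminal triple bond. C4 is the end carbon and carries one hydrogen. C1 is the inner alkyne carbon and carries a methylene group leading to a benzene ring, and that ring has a fluorine on the carbon next to the one holding the methylene. As drawn, a bench chemist joins the two molecules at both ends of the azide chain. N2-C1 forms between the nitrogen and the carbon that each carry a methylene group. N9-C4 forms between the bare nitrogen end and the carbon with the hydrogen. What is new in `N#CC[n:2]1[n:7][n:9][cH:4][c:1]1Cc1ccccc1F` is a five-membered ring of three nitrogens and two carbons. The triple bond C1-C4 is now a bond of that ring. The cyanomethyl group on N2 and the fluorobenzyl group on C1 now stand on neighbouring ring atoms, and N9 is bonded to C4, the ring carbon with the hydrogen. The geometries come from B3LYP-D3(BJ)/def2-SVP; the barriers, electronic energies in the gas phase, count from the complex of the two partners. This step's barrier reads 25.1 kcal/mol at M06-2X/def2-TZVP and 22.5 kcal/mol at ωB97M-V/def2-TZVP, a move by -2.6 kcal/mol. For that change the class's median is -2.4 kcal/mol over 93 steps computed alike; eight of ten lie between -2.8 kcal/mol and -1.9 kcal/mol; this step lies inside that span. For a next step computed alike, put the ωB97M-V/def2-TZVP barrier at the M06-2X/def2-TZVP barrier plus the class's median, allowance 0.5 kcal/mol: for eight of ten or more of the counted steps the allowance was enough. Left as they are, this step's two barriers are 2.6 kcal/mol apart; with the median added the sum reads 22.7 kcal/mol and misses by 0.2 kcal/mol: within the allowance. The 93 steps counted include this step.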